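`Fc1ccccc1[C:2](=[S:9])[O:1][c:8]1ccccc1`

C8-O1 has to break and C8-S9 has to form in `Fc1ccccc1[C:2](=[S:9])[O:1][c:8]1ccccc1>>Fc1ccccc1[C:2]([S:9][c:8]1ccccc1)=[O:1]`.

As drawn, from left to right, this step is a 1,3 shift of an aryl group from oxygen to sulfur in O-aryl thiono compounds.

What does the reactant hold at its centre? C2 has three neighbours: S9 through a double bond, O1 through a single bond, and a carbon of a benzene ring. That ring bears fluorine on the carbon next to the one bonded to C2. The molecule has two benzene rings and carries no formal charge.

What sits at the other end of O1? O1 has a single bond to C8, a carbon of the second benzene ring. This ring is a plain phenyl group with no substituent, and C8 has O1 as its one neighbour outside the ring.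

How are the two atoms that exchange C8 related? O1 and S9 are both bonded to C2, and no other atom lies between them.

What is new in the product? S9 has two single bonds, one to C8 and one to C2. O1-C2 rises to a double bond and C2-S9 drops to a single bond, which leaves O1 bonded to C2 alone, as the oxygen of a carbonyl group.

Electronic energies in the gas phase, barriers from the reactant at its lowest located minimum; both levels on geometries from B3LYP-D3(BJ)/def2-SVP.

-1.9 kcal/mol: by so much this step's barrier moves from B3LYP-D3(BJ)/def2-SVP, 40.6 kcal/mol, to B3LYP-D3(BJ)/def2-TZVP, 38.7 kcal/mol.

The median move among 253 steps of its class computed alike is -2.3 kcal/mol; the middle eight tenths reach from -2.5 kcal/mol to -1.9 kcal/mol: this step lies at the upper edge of that span.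

What carries over to a next step computed alike is the barrier at B3LYP-D3(BJ)/def2-SVP plus the class's median, with an allowance of 0.4 kcal/mol, as an estimate of the barrier at B3LYP-D3(BJ)/def2-TZVP: of the steps counted, eight of ten or more bear that out.

The bare distance between this step's two barriers is 1.9 kcal/mol; counting the median in, the sum is 38.3 kcal/mol, the distance 0.4 kcal/mol: within the allowance.

This step belongs to the 253 steps counted.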